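First reaction, as drawn: `C[C:3]([N:5]=[C:12]=O)=[CH2:4]>>C[C:3]1=[N:5][C:12](=O)[CH2:4]1`. C3 is the inner carbon of a carbon-carbon double bond and carries the methyl group and N5. C4 is the other end of that double bond, a terminal methylene carbon with two hydrogens. N5 is the nitrogen of an isocyanate group, singly bonded to C3 and doubly bonded to C12. C12 is the central carbon of the isocyanate group, with N5 on one side and a doubly bonded oxygen on the other.

Second reaction, as drawn: `O=[C:11](O)[NH2:8].N[CH:7]=[O:2]>>N[CH:7]([O:2][C:11](=O)O)[NH2:8]`. C11 is the carbonyl carbon of the left-hand molecule; it bears a doubly bonded oxygen, a hydroxyl group and N8. N8 is the amino nitrogen of that molecule, with two hydrogens on it. C7 is the carbonyl carbon of its partner, an amide carbon carrying one hydrogen, an unlabelled amino group and O2. O2 is the carbonyl oxygen of the amide, doubly bonded to C7. The left-hand molecule is carbamic acid and its partner is formamide; I'll use those names from here on.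

Now the arrow of the isocyanate. The methylene carbon ends up bonded to the central carbon of the isocyanate group: C4-C12 forms. That is the one new connection, and no connection is lost. The rest is a shuffle of bond orders along the chain. C3-C4 drops to a single bond. C3-N5 rises to a double bond. N5-C12 drops to a single bond. Read along the atoms, the drawn double bond that ran between two carbons now runs between carbon and nitrogen, and the nitrogen has given up its double bond to the central carbon. The product is a ring of four atoms: C3, N5, C12 and C4, in that order around the ring, with C4 bonded back to C3. C3 still carries its methyl group. C12 is now a ring carbonyl carbon and keeps its doubly bonded oxygen. C4 is a ring methylene carbon with its two hydrogens. The reactant and the product hold the same atoms; what is new at the end is the ring itself, a carbon-nitrogen double bond inside it, and a carbon-carbon single bond that the open chain lacked.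

Now the arrow of carbamic acid and formamide. Two new connections appear and one goes. N8-C7 forms. C11-O2 forms. C11-N8 breaks. C7-O2 drops to a single bond. Read it as a swap: N8 leaves C11 and lands on C7, while O2 stays on C7 and picks up C11 as a new neighbour. The amino group has changed carbons, and the carbonyl oxygen of the amide has become a link between two carbons. In the product C7 carries two amino groups, one hydrogen and O2, four single bonds in all. C11 is bonded to O2 and keeps its doubly bonded oxygen and its hydroxyl group. The drawn product is an open chain with no ring anywhere. New at the end: a carbon bearing two nitrogens and an oxygen, and a carbon-oxygen-carbon link. Gone: the amide carbonyl and the bond that held the amino group to the acid carbon.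

Side by side now. Each arrow ends in a single drawn molecule, and all the drawn species are uncharged. In each, the reacting atoms form a ring of four atoms at the transition state. For the isocyanate these are C3, C4, C12 and N5: three carbons and a nitrogen. For the acid and the amide these are C7, O2, C11 and N8: two carbons, a nitrogen and an oxygen. The isocyanate's product is a ring; the drawn product of the acid and the amide is a chain. One bond forms and none breaks in the isocyanate's step. Two bonds form and one breaks in the other. Each product keeps a carbon-oxygen double bond from a reactant. Each also carries a group that only comes along: the methyl group on the ring, the hydroxyl group on the chain. The two differ in much else that the drawings show, down to the groups on each carbon.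

Reading across both arrows, two molecules go into the second reaction, one into the first reaction; in neither is a hydrogen among the atoms whose bonds form or break.

All barriers here stand at ωB97M-V/def2-TZVP on geometries from B3LYP-D3(BJ)/def2-SVP in the gas phase; the first reaction's barriers are counted from the minimum at the reactant end of the path, the second's from the separated molecules. A frequency calculation at B3LYP-D3(BJ)/def2-SVP gives the zero-point and thermal terms; the temperature is 298.15 K.

The barrier of the first reaction, kind by kind, in kcal/mol: 38.9 (electronic energy), 37.5 (with zero-point energy), 37.1 (enthalpy), 37.8 (free energy, harmonic, 1 atm), 37.9 (free energy, low modes after Grimme, 1 M).

The second reaction's barrier in kcal/mol: electronic energy 49.3; with zero-point energy 51.0; enthalpy 49.6; free energy (harmonic, 1 atm) 63.9; free energy (low modes after Grimme, 1 M) 62.1.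

At 298.15 K a move of the standard state from 1 atm to 1 M takes 1.9 kcal/mol (RT ln 24.46) off a free-energy barrier where two molecules become one saddle point, as in the second reaction; where one species goes in, as in the first reaction, it changes nothing. Apart from the standard state, the last step moves the first reaction's barrier by about +0.1 and the second's by about +0.2 kcal/mol: the low modes' treatment after Grimme.

Put the ring closure of the isocyanate beside the swap between carbamic acid and formamide, and the second reaction's barrier is the higher in both: by 10.4 kcal/mol in electronic energy and by 24.2 kcal/mol in free energy (low modes after Grimme, 1 M), a gap wider by 13.8 kcal/mol.

Back to the two drawings: an open chain closing to a ring on one side, two uncharged molecules trading partners on the other.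

Zero-point energy changes the first reaction's barrier less the second's by -3.1, the step to enthalpy by +1.0, the step to free energy by -13.6 and the last step by +1.9 kcal/mol: -13.8 kcal/mol in all, from -10.4 kcal/mol in electronic energy to -24.2 kcal/mol in free energy (low modes after Grimme, 1 M); a plus raises the first reaction's barrier against the second's.

The largest of the four parts is that of the step to free energy; the parts of the step to free energy and of the last step have opposite signs.

Taking the drawn arrows again, one species on the left of the first and two on the left of the second, going from enthalpy to free energy (harmonic, 1 atm) moves the second reaction's barrier by +14.3 and the first reaction's by +0.7 kcal/mol: the second reaction's step is the higher by 13.6 kcal/mol.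

One molecule is still one structure at the saddle point of the first reaction.

Of the first reaction's step of +0.7 kcal/mol from enthalpy to free energy (harmonic, 1 atm), translation gives 0.0, rotation +0.2, the vibrations +0.5 kcal/mol.

Two molecules are one structure at the saddle point of the second reaction, and the bonds that form between them are N8-C7 and C11-O2.

Of the second reaction's step of +14.3 kcal/mol from enthalpy to free energy (harmonic, 1 atm), translation gives +10.7, rotation +5.3, the vibrations -1.7 kcal/mol.

With the isocyanate on one side and the acid and amide on the other, translation and rotation, the motion of whole molecules, move the second reaction's barrier by +16.0 and the first reaction's by +0.2 kcal/mol: in the second reaction the vibrations give back a part of what the lost motion costs.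

For our pair, carbamic acid plus formamide against the single isocyanate, the step from enthalpy to free energy is the higher for the reaction from two molecules, as in 100 of 100 pairs of this kind.

Two molecules that move and turn freely become one structure at the saddle point; motions of whole molecules become vibrations, entropy is lost, and at 298.15 K that loss raises the free-energy barrier.

Going back to each reaction by itself, the ring closure on one hand and the swap of partners on the other, the step that moves the barrier most is the step from electronic energy to electronic energy with zero-point energy in the first reaction (-1.4 kcal/mol) and the step from enthalpy to free energy (harmonic, 1 atm) in the second (+14.3 kcal/mol).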